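`O=[CH:5]/[CH:3]=[CH:7]\[NH2:8]`

Which bonds have to be made and broken among N8, C5, C3 and C7 in `O=[CH:5]/[CH:3]=[CH:7]\[NH2:8]>>[CH:3]#[CH:7].O=[CH:5][NH2:8]`? In this step a carbon-nitrogen bond forms, a carbon-carbon bond breaks, a carbon-nitrogen bond breaks and a carbon-carbon double bond becomes a triple bond; the steps of its class, steps that start from one molecule, taken from a public data set and computed anew, all share this pattern of bonds between the same elements. In the steps of one class the same bonds change and the same ones share an atom; the members have at most 10 non-hydrogen atoms.

What is the reactant? It is one open chain of five non-hydrogen atoms. The aldehyde carbon C5 bears the oxygen and is bonded to C3, C3 is double-bonded to C7, and C7 bears the amino nitrogen N8. Each of the three carbons carries one hydrogen, and N8 carries two. The amino group and the aldehyde group are drawn cis across the C7-C3 double bond. N8 and C5 share no bond in this structure, and C3 and C7 stand between them.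

Which bonds change? N8-C5 forms, while C5-C3 and N8-C7 break. C7-C3 rises to a triple bond.

What shape does the saddle point have? There, the reacting atoms N8, C5, C3 and C7 form a ring of four atoms.

What comes out? Two molecules result. One is ethyne, in which the new triple bond joins C3 and C7 and each of them bears one hydrogen. The other is formamide, in which C5 bears the oxygen, one hydrogen and N8.

Counted from the minimum at the reactant end of the path: electronic energies, gas phase, geometries from B3LYP-D3(BJ)/def2-SVP throughout. The barrier of this step: 89.9 kcal/mol at M06-2X/def2-TZVP; 88.7 kcal/mol at ωB97M-V/def2-TZVP; the move, -1.2 kcal/mol. In its class, 56 steps computed alike, the same change comes to -1.4 kcal/mol in the median and to between -2.4 kcal/mol and -0.4 kcal/mol in eight of ten: this step lies inside that span. For a next step computed alike expect the barrier at ωB97M-V/def2-TZVP within 1.0 kcal/mol of its barrier at M06-2X/def2-TZVP plus the class's median: of the steps counted, eight of ten or more bear that out. With nothing added this step's barriers at M06-2X/def2-TZVP and at ωB97M-V/def2-TZVP lie 1.2 kcal/mol apart; once the median is added the distance is 0.2 kcal/mol (the sum: 88.5 kcal/mol): within the allowance. This step belongs to the 56 steps counted.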